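Picture what the forecaster had in hand, and what it lacked. It had the two reactants, `C[C:6](C)=[CH:7]O` and `[H]/N=[CH:8]/[NH2:4]`, the product `[H]/N=[CH:8]/[CH:7](O)[C:6](C)(C)[NH2:4]`, and the list of bonds that change. It had no geometry of the saddle point and no energy of any kind.

Read the structures yourself before we hear the reasoning. In the reactant, C6 carries two methyl groups and is double-bonded to C7, which bears the hydroxyl group. In the other reactant, C8 holds the amino nitrogen N4 and an imine nitrogen. In the product, C7-C8 is a new bond, C6-N4 is a new bond, and N4-C8 is lost. The double bond C6-C7 drops to a single bond. So the amino group and the imine carbon are found on the two carbons of the former double bond, and the reacting atoms C6, C7, C8 and N4 make up a ring of four atoms at the transition state.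

How high would you set the barrier from that alone? The forecaster reasoned that a four-membered arrangement of this kind would have poor orbital overlap. It expected no help from ring opening or from charge separation, so it expected the climb to be costly. What about the two new bonds? The forecaster mistakenly thought the hydroxyl group would make C7 the nucleophilic end toward C8, though in an enol the nucleophilic end is the far carbon, here C6. It reasoned that the two methyl groups should steady positive character on C6. The forecaster therefore expected a shorter gap for the carbon-carbon contact than for the carbon-nitrogen contact. And the look of the transition state? The forecaster judged that the reaction should release some energy, and it concluded that the saddle point would be central.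

The RGD1 data set gives the saddle point and the energies: electronic energies at B3LYP-D3/TZVP in the gas phase, each side as the set optimised it, each molecule on its own. Ours, on the set's geometries, are the bond orders (Wiberg, IAO basis) and the IAO charges, at B3LYP-D3(BJ)/def2-SVP. The set assigned the saddle point to this reaction with a trained classifier, and it reports no path followed from it at a DFT level.

Now to the geometry, beginning with the carbon-carbon contact. The optimised saddle point has a C7-C8 distance of 1.73 Å at the transition state. The forecast of 2.05 Å for C7-C8 was 0.32 Å too long. What of the nitrogen's new partner? There the structure shows a C6-N4 distance of 2.06 Å. For this contact, the forecast of 2.25 Å for C6-N4 was 0.19 Å too long.

You may ask how the old bond of the nitrogen looks beside its new one. The answer in lengths: N4-C8 at the transition state, 1.50 Å, is shorter than C6-N4, 2.06 Å. In bond orders the calculation finds a bond order of 0.90 for N4-C8 at the transition state and a bond order of 1.12 for C6-C7. For the two new bonds, the bond order of C7-C8 at the transition state, 0.68, is larger than that of C6-N4, 0.38.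

How much of its change has each bond made? Take them in turn: C7-C8 stands at 69% of its change in bond order at the transition state, C6-N4 stands at 38% of its change in bond order, and N4-C8 stands at 26% of its change in bond order. Across the set, the three forming and breaking bonds have made 44% of their change in bond order on average. On the position of the saddle point, the blind forecast that the transition state would be central holds: the transition state is central.

That leaves the energies. The balance between the two sides is a -12.4 kcal/mol reaction energy. For the back reaction the data set has a reverse barrier of 59.5 kcal/mol above the product. And how high is the forward climb? The answer is a barrier above the separate reactants that comes to 47.1 kcal/mol. The blind forecast of 40.0 kcal/mol for the barrier was 7.1 kcal/mol too low.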